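`c1(ccccc1)C[C@H]1CN(CCN1)c1[cH:5][c:3](-[c:9]2[cH:10]cncc2)[c:2]([n:11]n1)-[c:8]1[c:7]2[cH:4]cccc2cc[cH:6]1`

The core of this molecule is a pyridazine ring, and three groups hang from it. At C2 it carries a naphthalene, joined through C8, a carbon next to the ring fusion. At the neighbouring C3 it carries a pyridine ring, joined through C9. On the far side of the core sits a piperazine, attached through a ring nitrogen, and a benzyl group hangs from a carbon of that piperazine. Here is the drawing: `c1(ccccc1)C[C@H]1CN(CCN1)c1[cH:5][c:3](-[c:9]2[cH:10]cncc2)[c:2]([n:11]n1)-[c:8]1[c:7]2[cH:4]cccc2cc[cH:6]1` The moving part is the C2-C8 bond, the link between the pyridazine and the naphthalene. What happens here is the passage of two linked aromatic rings through one plane. Around C2-C8, N11 is bare, C3 bears an aryl ring, C6 bears a hydrogen and C7 belongs to a fused ring. The origin of both geometries and energies is the neural network potential OrbMol v2.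

The forecaster began with the ends of the bond: an electron-poor diazine carbon on one side, and on the other a naphthalene carbon flanked by the ordinary hydrogen H6 and by C7, whose neighbouring peri carbon held H4 out toward the bond. In the flat form it saw H4 pointing at N11, a mild pairing of a hydrogen with a lone pair that carried little repulsion and perhaps a trace of attraction. The costly contact, it judged, was H6 pressing against C9 and the pyridine ring, which stood almost at right angles to the diazine and presented its face to H6. It reasoned that this ring could splay outward and the central bond could bend in plane, relieving part of the strain, while conjugation regained at the flat point trimmed the barrier a little further. This route avoided the far worse meeting of the peri hydrogen with the pyridine, so it called the barrier moderate, above that of plain phenylnaphthalene and well below that of a biaryl with several ortho groups. For the start, it reasoned that the peri hydrogen and the neighbouring aryl group held the rings well twisted, though the nitrogen side allowed some relaxation from perpendicular.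

Now for the calculation, starting with the geometry. Before the turn the twist of one ring against the other is about 65°, at the transition state 1°, after the turn about 60°. On the twist at the start the forecaster gave 66°, which is about 1° too wide. At the transition state C3 faces C6 and N11 faces C7. The torsion angle C3-C2-C8-C7 measures 179° in the transition state. Where C3 passes C6, the nearest approach is C9···H6 at 2.13 Å. Where N11 passes C7, N11···H4 closes to 2.06 Å in the transition structure. The group joined through C3-C9 turns as well. The potential stands in for ωB97M-V with def2-TZVPD. At the saddle point the angle C2-C8-C7 comes to 124°; it is 121° before the turn and 121° after the turn. Barriers count from the starting minimum, in gas-phase electronic energy. The path climbs to a saddle point 12.1 kcal/mol above the start. The barrier comes from one starting conformer. The forecast of 11.0 kcal/mol for the barrier lay 1.1 kcal/mol too low. End minus start comes to 0.3 kcal/mol, and the two count as level. The passage with C3 facing C7 was not computed.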